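`COC[C:9](=[O:3])[N:2](C)[Si:1](C)(C)C>>COC/[C:9]([O:3][Si:1](C)(C)C)=[N:2]\C`

`C[N:2]([C:9](C(F)(F)F)=[O:3])[Si:1](C)(C)C>>C/[N:2]=[C:9](\C(F)(F)F)[O:3][Si:1](C)(C)C`

Read from left to right, both reactions drawn here are of one class: each is a 1,3-shift of a silyl group from nitrogen to oxygen.

The single change between the two structures is the group on C9: a methoxymethyl group in the methoxymethyl member, a trifluoromethyl group in the trifluoromethyl member. The rest of each reactant is the same. Each is an amide in which N2 carries a methyl group, a trimethylsilyl group through Si1, and the carbonyl carbon C9, whose double bond goes to O3. In the methoxymethyl member a methylene carbon joins C9 to an ether oxygen that bears a methyl group; in the trifluoromethyl member one carbon joins C9 to three fluorine atoms. In both reactions the new bond Si1-O3 forms and Si1-N2 breaks. N2-C9 rises to a double bond, and C9-O3 drops to a single bond. The varied group sits on C9, which is bonded directly to N2 and O3, the two atoms that exchange the silicon. C9 keeps its three neighbours, and no bond to the varied group forms or breaks. Each product is an imidate: C9 bears the varied group, a single bond to O3, which now carries the trimethylsilyl group, and a double bond to N2, which keeps its methyl group.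

At 1.0 kcal/mol or less a gap counts as too close to call; the geometries come from B3LYP-D3(BJ)/def2-SVP for both levels; the numbers compared are electronic energies in the gas phase; for either member a barrier is the height above the reactant at its lowest located minimum. At B3LYP-D3(BJ)/def2-SVP the barrier is 17.9 kcal/mol for the methoxymethyl member and 20.8 kcal/mol for the trifluoromethyl member: the two lie 2.9 kcal/mol apart, and the methoxymethyl member has the lower barrier. At ωB97M-V/def2-TZVP the calculation gives 15.9 kcal/mol for the methoxymethyl member and 18.9 kcal/mol for the trifluoromethyl member; the gap is 3.0 kcal/mol, and the lower barrier is the methoxymethyl member's. Set against B3LYP-D3(BJ)/def2-SVP, ωB97M-V/def2-TZVP moves the methoxymethyl member's barrier by -2.0 kcal/mol and the trifluoromethyl member's by -1.9 kcal/mol; the trifluoromethyl member's barrier less the methoxymethyl member's makes a gap of +2.9 kcal/mol before the change and of +3.0 kcal/mol after, a move of 0.1 kcal/mol. Across 244 counted pairs of 171 reactions in this class, the same change of level moves a barrier by 2.1 kcal/mol in the median and a pair's gap by 0.4 kcal/mol, sizes without sign; eight of ten gaps move by 0.8 kcal/mol or less; 162 of the pairs have a gap that is called at B3LYP-D3(BJ)/def2-SVP: at ωB97M-V/def2-TZVP the order is kept in 134 of these, turned round in none and too close to call in 28; the count takes in this pair too. For a further pair of this class, what the gap is at B3LYP-D3(BJ)/def2-SVP serves as the estimate at ωB97M-V/def2-TZVP, and eight of ten stay within 0.8 kcal/mol of that; against a gap's 0.4 kcal/mol, a barrier's own median move is 2.1 kcal/mol: twice as much or more; what is counted is what the change of level does to a pair's gap, not the error of either level. This pair's own move of the gap, 0.1 kcal/mol, lies within the 0.8 kcal/mol that covers eight cases of ten; the order of the two holds, with the methoxymethyl member the lower at B3LYP-D3(BJ)/def2-SVP as at ωB97M-V/def2-TZVP.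

How often such an estimate holds was counted on some computed cases of the class; for further cases it may hold less often.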